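What did the forecaster have to go on, and what was withheld? It had the drawn structures, the list of bonds that change, and the method; no number of the calculation reached it. The reactant `C[C:5]1(N)[C:6](=O)[NH:1][CH2:2]1` is a ring of four atoms, N1, C2, C5 and C6. C5 bears a methyl group and an amino group, C6 bears the carbonyl oxygen, and C2 is a methylene carbon. Between reactant and products C5-C6 breaks and C2-N1 breaks. C5-C2 rises to a double bond in `C[C:5](N)=[CH2:2]`, and N1-C6 rises to a double bond in `O=[C:6]=[NH:1]`. The four reacting atoms form a ring at the transition state.

How did the reasoning go from there? The forecaster reasoned that two single bonds are exchanged for two pi bonds, and it expected a high barrier from that exchange. The forecaster argued that the amino group on C5 could stabilise positive charge there as C5-C6 stretches. It thought that the lone pair on N1 would push toward C6. C5-C6 should therefore be the bond stretched further at the saddle point, in the forecaster's view. The forecaster held that the methylene carbon C2 could not bear charge, so it expected C2-N1 to be only moderately elongated. The forecaster assumed that the two substituents on C5 would ease the cleavage somewhat, so that the barrier should sit below that of an unsubstituted ring. The forecaster judged that a pull toward the products and a C2-N1 bond still holding the ring would balance, and it guessed a central transition state.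

What has to be known to test this? The two distances at the saddle point come up at once. The calculation gives C5-C6 at 1.83 Å and C2-N1 at 2.18 Å at the transition state. A distance alone says nothing on how much bonding remains, and a definition is needed for that: the bond orders are of Wiberg's kind, in the IAO basis and the charges are IAO charges, at B3LYP-D3(BJ)/def2-SVP on the data set's geometries. By that definition the calculation gives a C5-C6 bond order of 0.49 at the transition state and a C2-N1 bond order of 0.28. On how far each has come: C5-C6 stands at 44% of its change in bond order, and C2-N1 stands at 72% of its change in bond order. At the transition state, C2-N1 is further along than C5-C6. What of the two bonds that tighten? For them the calculation finds a C5-C2 bond order of 1.27 at the transition state and an N1-C6 bond order of 1.57. Where does the charge sit? The calculation puts 0.07 e on C5 and -0.57 e on N1. As a figure for the evenness of the four changes it gives a synchronicity of 0.75 at the transition state.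

Now the energies, and with them the question of what exactly is being quoted. Throughout, energies are given in electronic energy at B3LYP-D3/TZVP in the gas phase, unless something else is named, and a barrier is counted from the reactant as the data set optimised it on its own. The energies are the RGD1 data set's own, at B3LYP-D3/TZVP; the set assigned the saddle point to this reaction with a trained classifier and reports no path followed from it at a DFT level; bond orders and charges are ours, at B3LYP-D3(BJ)/def2-SVP on the data set's geometries. How high is the climb? The calculation gives a 47.7 kcal/mol barrier in electronic energy at B3LYP-D3/TZVP in the gas phase (above the reactant as the data set optimised it on its own). How do the two sides compare? It gives a reaction energy of -0.2 kcal/mol in electronic energy at B3LYP-D3/TZVP in the gas phase (between the molecules of the two sides, each as the data set optimised it on its own). For the way back it gives a reverse barrier of 47.9 kcal/mol in electronic energy at B3LYP-D3/TZVP in the gas phase (above the separate products, each as the data set optimised it on its own).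

The guesses can now be taken one at a time. On the bond next to the amino group: the blind forecast of 2.20 Å for C5-C6 at the transition state came out 0.37 Å too long. On the bond at the methylene carbon: the forecast of 1.95 Å for C2-N1 came out 0.23 Å too short. On the height of the climb: the blind forecast of 44.0 kcal/mol for the barrier in electronic energy at B3LYP-D3/TZVP in the gas phase (above the reactant as the data set optimised it on its own) came out 3.7 kcal/mol too low. On the position of the saddle point between the two sides: the blind forecast that the transition state would be central holds: this is a central transition state.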